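The first thought on seeing the two structures would be of a strong dipole meeting an activated alkyne. The reaction as drawn is `C/[N+:9]([CH2-:8])=[CH:4]\c1ccc(F)cc1.CC(=O)[C:3]#[CH:6]>>CC(=O)[C:3]1=[CH:6][C@H:4](c2ccc(F)cc2)[N:9](C)[CH2:8]1`. As drawn, from left to right, this step is a 1,3-dipolar cycloaddition of an azomethine ylide to an alkyne. Partner A is `[CH2-:8]/[N+:9](C)=[CH:4]/c1ccc(F)cc1`, which bears C4, C8 and N9, and partner B is `[CH:6]#[C:3]C(C)=O`, which bears C3 and C6. In partner A, N9 carries a methyl group and links the methylene end C8 to C4, which bears the fluorophenyl ring. As drawn, N9 has the formal positive charge and C8 the formal negative one. In partner B, C3 bears the acetyl group and C6 is the terminal alkyne carbon with its hydrogen. Two bonds form, C4-C6 and C8-C3, and they close a ring of five atoms: C3, C6, C4, N9 and C8. C4-N9 drops to a single bond, and C6-C3, drawn triple in partner B, stands as the double bond of the ring.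

The forecaster pictured the negative charge of the ylide as shared between C8 and C4 through N9. It reasoned that the acetyl group would draw density mainly from the terminal carbon C6. That carbon should then be the most electrophilic site of the alkyne. The aryl group on C4 was thought to dampen the nucleophilicity of that end, and the bare methylene C8 should be the most nucleophilic terminus. The forecaster still expected C4-C6 to be shorter than C8-C3 at the transition state because charge from the ylide should flow preferentially toward C6. The forecaster judged the ylide to be very reactive, and it expected a low barrier from the prereactive complex. Both forming bonds should still be long at the transition state, and the alkyne should be only slightly bent. The forecaster concluded that the transition state would sit early on the coordinate. It argued that a strongly exothermic ring closure would push the same way.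

The calculation now takes over, and its energies follow one convention. The setting, unless another is named: electronic energy, M06-2X/def2-TZVP//B3LYP-D3(BJ)/def2-SVP, the gas phase, with a barrier measured from the complex of the two partners. The search ends at a saddle point with a single imaginary frequency of 208i cm-1. C4-C6 makes up 85% of the stretching of the two forming bonds in the imaginary mode, and C8-C3 makes up 15% of the stretching of the two forming bonds in the imaginary mode. The climb to this saddle point comes out as a 1.4 kcal/mol barrier at M06-2X/def2-TZVP//B3LYP-D3(BJ)/def2-SVP in the gas phase, in electronic energy, above the complex of the two partners. The blind forecast of 10.0 kcal/mol for the barrier in electronic energy above the complex of the two partners at M06-2X/def2-TZVP//B3LYP-D3(BJ)/def2-SVP in the gas phase came out 8.6 kcal/mol too high. Beyond the saddle point lies the ring, with a -75.9 kcal/mol reaction energy at M06-2X/def2-TZVP//B3LYP-D3(BJ)/def2-SVP in the gas phase, in electronic energy, between the minima at the two ends of the path.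

What does the saddle-point geometry cost each molecule? Reshaping partner A takes 4.5 kcal/mol of electronic energy to distort partner A into its transition-state shape at B3LYP-D3(BJ)/def2-SVP in the gas phase. Reshaping partner B takes 4.8 kcal/mol of electronic energy to distort partner B into its transition-state shape at B3LYP-D3(BJ)/def2-SVP in the gas phase. Against these costs stands an electronic interaction energy of -20.3 kcal/mol between the two distorted partners at the transition state at B3LYP-D3(BJ)/def2-SVP in the gas phase. Among the frontier orbitals, partner A brings the HOMO of partner A at -4.3 eV at B3LYP-D3(BJ)/def2-SVP and the LUMO of partner A at -1.1 eV at B3LYP-D3(BJ)/def2-SVP. Partner B brings the HOMO of partner B at -7.4 eV at B3LYP-D3(BJ)/def2-SVP and the LUMO of partner B at -1.8 eV at B3LYP-D3(BJ)/def2-SVP. The gap from the HOMO of partner B to the LUMO of partner A at B3LYP-D3(BJ)/def2-SVP, 6.3 eV, is larger than the gap from the HOMO of partner A to the LUMO of partner B at B3LYP-D3(BJ)/def2-SVP, 2.5 eV.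

Now the two new bonds, one at a time. The finished ring holds a C4-C6 distance of 1.50 Å at the product end of the path. The saddle point has a C4-C6 distance of 2.36 Å at the transition state. The forecast of 2.25 Å for C4-C6 came out 0.11 Å too short, which counts as a hit. The other new bond of the ring shows a C8-C3 distance of 1.51 Å at the product end of the path. The saddle-point geometry has a C8-C3 distance of 2.67 Å at the transition state. The forecast of 2.40 Å for C8-C3 came out 0.27 Å too short.

How far has the electronic reorganisation gone at this point? Bond orders are Wiberg bond orders in the IAO basis and charges are IAO charges, at B3LYP-D3(BJ)/def2-SVP. Partner A has given up 0.26 e of charge at the transition state, and partner B has taken up 0.26 e of charge at the transition state. The new links show a C4-C6 bond order of 0.23 at the transition state and a C8-C3 bond order of 0.11. The bonds of the old framework show a C4-N9 bond order of 1.28, a C6-C3 bond order of 2.59 and a C8-N9 bond order of 1.40. C4-C6 stands at 18% of its change in bond order, and C8-C3 stands at 8% of its change in bond order. On average the two forming bonds stand at 13% of their change in bond order. The blind forecast that the transition state would be early holds: the transition state is early.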